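The bonds to settle in `O=[C:7]=[C:8](F)F.COC(C)(C)[C:9]#[CH:6]>>COC(C)(C)[C:9]1=[CH:6][C:8](F)(F)[C:7]1=O` are these: C8-C6 forms and C7-C9 forms, while C8-C7 drops to a single bond. The triple bond C9-C6 ends as the double bond of the ring. C8 carries the two fluorines, C7 keeps its oxygen, C6 keeps its hydrogen, and C9 keeps the carbon that bears the methoxy group and two methyl groups. The four carbons C6, C7, C8 and C9 make up the ring of the product.

As drawn, from left to right, this step is a [2+2] cycloaddition of a ketene with an alkyne to a cyclobutenone.

A drawing carries no energy. What has to be known? How high does the path stand above the separated molecules, and what does each level of theory give for that height? What reaction energy comes with it?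

The saddle point and the minima on both sides were optimised at B3LYP-D3(BJ)/def2-SVP; every other level here is a single point on those geometries. What follows is electronic energy at B3LYP-D3(BJ)/def2-SVP in the gas phase, with each barrier counted from the separated molecules, wherever nothing else is named. The path has to cross a barrier of 2.2 kcal/mol in electronic energy above the separated molecules at B3LYP-D3(BJ)/def2-SVP in the gas phase. The step as drawn has a reaction energy that comes to -75.2 kcal/mol in electronic energy between the separate, relaxed molecules of the two sides at B3LYP-D3(BJ)/def2-SVP in the gas phase.

One level speaks for itself alone, though. What does a different level make of the same structures?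

The first single point changes both the functional and the basis set. Here the saddle point carries a barrier of 3.5 kcal/mol in electronic energy above the separated molecules at M06-2X/6-31G(d)//B3LYP-D3(BJ)/def2-SVP in the gas phase. The two ends of the step show a reaction energy that comes to -78.1 kcal/mol in electronic energy between the separate, relaxed molecules of the two sides at M06-2X/6-31G(d)//B3LYP-D3(BJ)/def2-SVP in the gas phase. How far is that barrier from the starting figure? Set against B3LYP-D3(BJ)/def2-SVP, M06-2X/6-31G(d)//B3LYP-D3(BJ)/def2-SVP raises the barrier, counted from the separated molecules, by 1.3 kcal/mol; both barriers are in electronic energy in the gas phase.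

The second single point keeps the basis set of the optimisation and changes the functional. What barrier comes of that? The calculation gives a barrier of 5.5 kcal/mol in electronic energy above the separated molecules at ωB97X-D/def2-SVP//B3LYP-D3(BJ)/def2-SVP in the gas phase. For the ends of the step there is a reaction energy that comes to -81.4 kcal/mol in electronic energy between the separate, relaxed molecules of the two sides at ωB97X-D/def2-SVP//B3LYP-D3(BJ)/def2-SVP in the gas phase. And the distance from the geometry's own level? Set against B3LYP-D3(BJ)/def2-SVP, ωB97X-D/def2-SVP//B3LYP-D3(BJ)/def2-SVP raises the barrier, counted from the separated molecules, by 3.3 kcal/mol; both barriers are in electronic energy in the gas phase.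

The last level differs from that one in its basis set alone. What does this one saddle point give with that change? Single-point energies on the same structures yield a barrier of 8.3 kcal/mol in electronic energy above the separated molecules at ωB97X-D/def2-TZVP//B3LYP-D3(BJ)/def2-SVP in the gas phase. The step then shows a reaction energy that comes to -75.1 kcal/mol in electronic energy between the separate, relaxed molecules of the two sides at ωB97X-D/def2-TZVP//B3LYP-D3(BJ)/def2-SVP in the gas phase. What remains to ask is the distance from the starting figure. Set against B3LYP-D3(BJ)/def2-SVP, ωB97X-D/def2-TZVP//B3LYP-D3(BJ)/def2-SVP raises the barrier, counted from the separated molecules, by 6.1 kcal/mol; both barriers are in electronic energy in the gas phase.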